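`C[CH:6]=[N+:4]=[N-:5].CC[C:9](C)=[CH2:8]`

Notes to self on what "the barrier" means for this cycloaddition. Two bonds form: C6-C9 forms and N5-C8 forms. The partners are `C[CH:6]=[N+:4]=[N-:5]` and `[CH2:8]=[C:9](C)CC`, and the product is `CC[C@:9]1(C)[CH2:8][N:5]=[N:4][C@@H:6]1C`, a ring of five atoms as drawn. C9-C8 drops to a single bond. C6-N4 drops to a single bond as well. C9 carries the methyl and the ethyl group, C8 is the methylene end of the alkene, and C6 carries a methyl group.

Open questions before any number goes down. How high is the saddle point? Which kind of energy is meant? From which zero is it counted?

Convention for these notes: unless something else is named, an energy here is an electronic energy at ωB97M-V/def2-TZVP on geometries from B3LYP-D3(BJ)/def2-SVP in the gas phase, and a barrier is counted from the separated molecules. With that fixed, the calculation gives an 18.4 kcal/mol barrier in electronic energy above the separated molecules at ωB97M-V/def2-TZVP//B3LYP-D3(BJ)/def2-SVP in the gas phase.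

Now the ladder of energy kinds, one rung at a time. Zero-point energy comes next: going from electronic energy to electronic energy with zero-point energy at B3LYP-D3(BJ)/def2-SVP in the gas phase raises the barrier, counted from the separated molecules, by 1.6 kcal/mol. At the level of the headline number this rung is a 20.0 kcal/mol barrier in electronic energy with zero-point energy above the separated molecules at ωB97M-V/def2-TZVP//B3LYP-D3(BJ)/def2-SVP in the gas phase. For the thermal correction, going from electronic energy to enthalpy at B3LYP-D3(BJ)/def2-SVP in the gas phase moves the barrier, counted from the separated molecules, by 0.7 kcal/mol, which counts as about the same. What does the free energy do to the count? Here going from electronic energy to free energy (harmonic, 1 atm) at B3LYP-D3(BJ)/def2-SVP in the gas phase raises the barrier, counted from the separated molecules, by 14.7 kcal/mol. The computed value on the harmonic rung is a 33.0 kcal/mol barrier in free energy (harmonic, 1 atm) above the separated molecules at ωB97M-V/def2-TZVP//B3LYP-D3(BJ)/def2-SVP in the gas phase. Treating the low modes differently leaves a 33.2 kcal/mol barrier in free energy (low modes after Grimme, 1 atm) above the separated molecules at ωB97M-V/def2-TZVP//B3LYP-D3(BJ)/def2-SVP in the gas phase.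

Then the standard state. For dissolved species a free energy is conventionally referred to a concentration of one mole per litre for every solute, whereas the gas convention refers to one atmosphere of pressure. On that footing the optimised structures yield a 31.3 kcal/mol barrier in free energy (low modes after Grimme, 1 M) above the separated molecules at ωB97M-V/def2-TZVP//B3LYP-D3(BJ)/def2-SVP in the gas phase.

Last, the starting point of the count. The two molecules form a complex on the way to the saddle point, and that complex is a zero of its own. Counting from it, I get a 21.5 kcal/mol barrier in electronic energy above the complex of the two partners at ωB97M-V/def2-TZVP//B3LYP-D3(BJ)/def2-SVP in the gas phase. The free energy counted the same way is a 24.7 kcal/mol barrier in free energy (low modes after Grimme, 1 M) above the complex of the two partners at ωB97M-V/def2-TZVP//B3LYP-D3(BJ)/def2-SVP in the gas phase. How far apart do the two zeros lie at the level of the geometries? There, counted from the complex of the two partners the barrier in electronic energy at B3LYP-D3(BJ)/def2-SVP in the gas phase is 4.5 kcal/mol higher than counted from the separated molecules. The depth of the complex is no sharp number here: in a double-zeta basis close partners borrow each other's basis functions, and that lowers both the complex and the transition state by a few kcal/mol against the separated molecules.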